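`C/[N:6]=[CH:1]/[C:8](C(F)(F)F)=[CH:5]\[O:9][C:4](C)=O`

A methyl group sits on N6, an acetyl group on O9, and a trifluoromethyl group on C8, the middle atom of the open chain that runs from N6 through C1, C8 and C5 to O9: `C/[N:6]=[CH:1]/[C:8](C(F)(F)F)=[CH:5]\[O:9][C:4](C)=O>>C[N:6](/[CH:1]=[C:8](/C(F)(F)F)[CH:5]=[O:9])[C:4](C)=O`.

As drawn, from left to right, this step is a 1,5-shift of an acyl group from oxygen to nitrogen.

What is the molecule on the left? It is an imine and an enol ester in one chain. N6 is doubly bonded to C1, C1 is singly bonded to C8, C8 is doubly bonded to C5, and C5 is singly bonded to O9, the ester oxygen. C1 and C5 each bear one hydrogen.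

What is the molecule on the right? It is an amide and an aldehyde in one chain. The amide nitrogen is N6, and the aldehyde carbon is C5, attached to C8.

Which bonds are new, and which are gone? N6-C4 forms and O9-C4 breaks. C1-C8 rises to a double bond, and C5-O9 rises to a double bond. N6-C1 drops to a single bond, and C8-C5 drops to a single bond.

What sits at C4, the atom that passes? It bears a methyl group and a doubly bonded oxygen, which makes it the carbonyl carbon of the acetyl group.

The energies are electronic, in the gas phase; only the level of the energy changes: the geometries are those of B3LYP-D3(BJ)/def2-SVP; each reaction energy is taken between the reactant and the product, each at its lowest located minimum.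

This step's reaction energy reads -11.5 kcal/mol at B3LYP-D3(BJ)/def2-SVP and -7.8 kcal/mol at ωB97M-V/def2-TZVP; that is a shift of +3.7 kcal/mol.

For this class (156 counted steps), the median shift is +2.6 kcal/mol and eight of ten fall between +0.7 kcal/mol and +3.4 kcal/mol; this step is among those counted and lies over that span.

On a further step of the class, the class's rule gives its reaction energy at ωB97M-V/def2-TZVP as the one at B3LYP-D3(BJ)/def2-SVP plus 2.6 kcal/mol, with a margin of 1.9 kcal/mol, that span's farthest reach from its median; that margin is on the change of level alone.

Worked on this step, -11.5 kcal/mol plus 2.6 kcal/mol makes -8.9 kcal/mol; the calculation at ωB97M-V/def2-TZVP has -7.8 kcal/mol, 1.1 kcal/mol away, inside the margin; a step beyond the span's end nearer the median can still lie inside the margin, which is the span's longer side.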